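Which bonds have to be made and broken in `CC(=O)O[C:5]1=[CH:2][CH:6]=[CH:9][C:4](C)(C)[S:3]1>>CC(=O)O[C:5](/[CH:2]=[CH:6]\[CH:9]=[C:4](C)C)=[S:3]`, and is S3-C4 among them? As drawn, from left to right, this step is a six-electron ring opening of a 2H-thiopyran, in which the bond from sulfur to the saturated ring carbon breaks, to an open-chain thiocarbonyl compound with a cis middle double bond.

Look at the two molecules as you would on the board. On the left stands a six-membered ring of one sulfur atom and five carbon atoms, with two double bonds in it. On the right stands an open chain of five carbons with a sulfur atom at one end and three double bonds along it.

What is gone on the product side? S3-C4 breaks, C9-C6 drops to a single bond, and C2-C5 drops to a single bond. And what is new? S3-C5 rises to a double bond, C4-C9 rises to a double bond, and C6-C2 rises to a double bond. No pair of atoms gets a bond that it lacked in the ring.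

What sits at the reacting atoms? On the left, C4 has four neighbours: S3, C9 and the carbons of two methyl groups. On the right, it has three, with C9 as its double-bond partner. C5 carries an acetyloxy group, bound through its single-bonded oxygen, and C2, C6 and C9 carry one hydrogen each.

Electronic energies in the gas phase are used throughout; both levels are run on one set of geometries, from B3LYP-D3(BJ)/def2-SVP; by reaction energy is meant the difference between the reactant and the product, each at its lowest located minimum. For this step the calculation gives a reaction energy of 8.1 kcal/mol at B3LYP-D3(BJ)/def2-SVP and of 15.4 kcal/mol at ωB97M-V/def2-TZVP: a shift of +7.3 kcal/mol. In this class, with 290 steps counted, the shift has its median at +5.6 kcal/mol; +3.8 kcal/mol to +7.0 kcal/mol holds eight of ten; this step, one of those counted, lies over that span. With a further step of this class in hand, the class's rule gives that step's reaction energy at ωB97M-V/def2-TZVP as the one at B3LYP-D3(BJ)/def2-SVP plus 5.6 kcal/mol, allowing 1.8 kcal/mol, as far as that span reaches from the median; it is the shift's spread that the margin measures: how near either level comes to the true value is another matter. On this step: 8.1 kcal/mol plus 5.6 kcal/mol gives 13.7 kcal/mol; the calculation at ωB97M-V/def2-TZVP has 15.4 kcal/mol, a gap of 1.7 kcal/mol, inside the margin; a step beyond the span's end nearer the median can still lie inside the margin, which is the span's longer side.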